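We begin at the reactant end of the path, and here is the reaction you have in front of you: `CC(=O)[CH:1]=[N+:8]=[N-:6].CC(C)[C:4]#[CH:5]>>CC(=O)[C@@H:1]1[N:8]=[N:6][CH:5]=[C:4]1C(C)C`. As drawn, from left to right, this step is a 1,3-dipolar cycloaddition of a diazo compound to an alkyne.

Read the left side with me. In the diazo compound, C1 carries one hydrogen and a carbonyl group with its methyl, and a double bond joins it to N8, which carries the formal plus charge. N8 is joined in turn to N6, the end atom of the chain, with the formal minus charge. In the alkyne, C5 is the terminal carbon with its hydrogen, and C4 carries the isopropyl group.

Now the right side. You see a ring of five atoms, running C1, N8, N6, C5, C4 and back to C1. The formal charges on N8 and N6 are gone. The carbonyl group stands on C1 on both sides of the arrow, and the isopropyl group stands on C4 on both sides.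

Which atoms have to meet? Read it off the ring: C1 with C4, and N6 with C5. Two bonds form, C1-C4 and N6-C5, and the ring closes through them. C1-N8 drops to a single bond. C4-C5 is drawn triple on the left and double on the right.

You will need two conventions from here on. Energies are given in electronic energy at B3LYP-D3(BJ)/def2-SVP in the gas phase, unless something else is named, and a barrier is counted from the complex of the two partners. For the bonds, the charges are IAO charges and the bond orders are of Wiberg's kind, in the IAO basis.

Put your eye on C1-C4 and N6-C5. At 25% of the stretch of the path in which the bonds change the electronic energy at B3LYP-D3(BJ)/def2-SVP in the gas phase is 20.4 kcal/mol above the complex of the two partners, with C1-C4 at 2.39 Å (bond order 0.19), N6-C5 at 2.28 Å (0.21).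

Where does the transition state lie? The transition state comes at 34% of the stretch of the path in which the bonds change.

And how high is it? The calculation gives a barrier in electronic energy above the complex of the two partners at B3LYP-D3(BJ)/def2-SVP in the gas phase that comes to 21.6 kcal/mol. Beside it stands a barrier in electronic energy above the complex of the two partners at ωB97M-V/def2-TZVP//B3LYP-D3(BJ)/def2-SVP in the gas phase that comes to 24.5 kcal/mol.

How far have the two forming bonds come at that point? The two forming bonds have made 28% of their change in bond order at the transition state, on average: by that measure (under 40% early, over 60% late) it is early; where it lies on the way, in per cent of the stretch, is another measure.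

Which of C1-C4 and N6-C5 has come further there? C1-C4 and N6-C5 are about equally far along at the transition state.

Do C1-C4 and N6-C5 change together or one after the other? Along the path C1-C4 and N6-C5 change together.

Now go on to C1-C4 and N6-C5 at the next point. At 98% of the stretch of the path in which the bonds change the electronic energy at B3LYP-D3(BJ)/def2-SVP in the gas phase is 30.5 kcal/mol below the complex of the two partners, with C1-C4 at 1.58 Å (bond order 0.96), N6-C5 at 1.53 Å (1.04). At 98% of that stretch the path is not yet at its end: the energy there lies 10.5 kcal/mol above the minimum at the product end of the path. For the whole step the calculation has a reaction energy of -41.0 kcal/mol in electronic energy between the minima at the two ends of the path at B3LYP-D3(BJ)/def2-SVP in the gas phase.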